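The reactant `Cc1c[n:5][cH:3]o1` is a five-membered ring that holds one oxygen and one nitrogen, with a methyl group on the ring carbon next to the oxygen. The carbon C3 stands between the ring oxygen and the ring nitrogen N5 and bears the hydrogen H3. N5 bears no hydrogen in the reactant. The methyl group is attached to neither of the reacting atoms. In the product `Cc1c[nH:5][c-:3][o+]1` the former H3 stands on N5, C3 is drawn with a negative formal charge and the neighbouring oxygen with a positive one. Two bonds change: C3-H3 breaks and N5-H3 forms. C3 and N5 are bonded to each other, so the reacting atoms C3, H3 and N5 make up a ring of three atoms at the transition state.

From the structures alone the forecaster reasoned that the hydrogen would have to pass through a tight three-membered arrangement with poor orbital overlap, and it reasoned that this would make the barrier high. The forecaster judged the charged product to be much less stable than the neutral reactant, and it expected this to add to the climb. The forecaster reasoned that such an unstable product should give a late transition state. The forecaster held that the two bond changes would be coupled, but it expected the breaking bond to lengthen before the new one could shorten. The forecaster pictured one continuous hydrogen transfer that would pass through no intermediate and would have no second phase.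

Two conventions are needed to follow the hydrogen along its way. On the energies: unless something else is named, an energy here is an electronic energy at B3LYP-D3(BJ)/def2-SVP in the gas phase, and a barrier is counted from the minimum at the reactant end of the path. On the bonds: the bond orders are of Wiberg's kind, in the IAO basis.

What to look at on the reactant side of the path is how H3 stands between its two partners and what that position costs. The calculation finds that at 23% of the stretch of the path in which the bonds change the electronic energy at B3LYP-D3(BJ)/def2-SVP in the gas phase is 65.3 kcal/mol above the minimum at the reactant end of the path, with N5-H3 at 1.46 Å (bond order 0.16), C3-H3 at 1.20 Å (0.74).

The next thing to ask is where the top of the path lies. According to the calculation, the transition state lies at 46% of the stretch of the path in which the bonds change. On the position of the saddle point: the blind forecast that the transition state would be late does not hold: judged by how far the bond changes have come, the transition state is central. For the height of this point the calculation gives a barrier of 74.4 kcal/mol in electronic energy above the minimum at the reactant end of the path at B3LYP-D3(BJ)/def2-SVP in the gas phase. With the second method on the same geometries the calculation gives a barrier of 71.9 kcal/mol in electronic energy above the minimum at the reactant end of the path at ωB97M-V/def2-TZVP//B3LYP-D3(BJ)/def2-SVP in the gas phase. On the height: the blind forecast of 75.0 kcal/mol for the barrier in electronic energy above the minimum at the reactant end of the path at B3LYP-D3(BJ)/def2-SVP in the gas phase came out 0.6 kcal/mol too high, which counts as a hit.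

How do the two bonds compare at the top? The calculation finds that C3-H3 and N5-H3 are about equally far along at the transition state. On the sequence: the blind forecast that C3-H3 would change before N5-H3 along the path stays open: the calculation does not settle it. On the form of the path: the forecast that the path would run in one stage holds: along the path the bonds change in one stage.

Beyond the top, the same two distances and the energy are worth reading once again on the product side, where the calculation finds that at 76% of the stretch of the path in which the bonds change the electronic energy at B3LYP-D3(BJ)/def2-SVP in the gas phase is 63.3 kcal/mol above the minimum at the reactant end of the path, with N5-H3 at 1.08 Å (bond order 0.74), C3-H3 at 1.54 Å (0.14).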